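At the reactant end of the path stands one molecule, `C[CH2:7][CH2:3][S@@:5](C)=[O:1]`. The sulfur S5 carries a methyl group, the oxygen O1 and the methylene carbon C3. C3 is joined to C7, and C7 holds the hydrogen H7 and a methyl group of its own.

The products are `C[CH:7]=[CH2:3]` and `C[S:5][OH:1]`. Reading one side against the other gives the list of changes. H7-C7 breaks. H7-O1 forms. C3-S5 breaks. C7-C3 rises to a double bond, and S5-O1 drops to a single bond. The atoms O1, S5, C3, C7 and H7 close a ring of five atoms at the transition state, so the hydrogen passes from carbon to oxygen within the same molecule.

That leaves several things open. Where do the atoms stand near the start of the stretch in which the bonds change? Where on that stretch does the transition state lie? Do the three bonds change one after the other or not? How high is the barrier, and where do the atoms stand near the product end?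

Two conventions come in here. For the energies, unless something else is named, an energy here is an electronic energy at B3LYP-D3(BJ)/def2-SVP in the gas phase, and a barrier is counted from the minimum at the reactant end of the path. For the bonds, by bond order is meant the Wiberg bond order in the IAO basis.

The place to look near the start is the gap between H7 and O1, beside the two bonds that are to break. The calculation finds that 3% into the stretch of the path in which the bonds change, the electronic energy at B3LYP-D3(BJ)/def2-SVP in the gas phase stands at 4.5 kcal/mol above the minimum at the reactant end of the path; H7-O1 is 2.00 Å long (bond order 0.05), H7-C7 is 1.11 Å long (0.89), C3-S5 is 1.96 Å long (0.80).

Next comes the position of the saddle point. According to the calculation, the transition state lies at 53% of the stretch of the path in which the bonds change. Does that make it close to one end in terms of the bonds? By the calculation, judged by how far the bond changes have come, the transition state is central.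

Now the question of sequence among the three bonds. The calculation finds that H7-O1, H7-C7 and C3-S5 are about equally far along at the transition state. As for the shape of the whole route, the path has a single stage.

How high is the climb to that saddle point? The calculation gives a barrier of 23.7 kcal/mol in electronic energy above the minimum at the reactant end of the path at B3LYP-D3(BJ)/def2-SVP in the gas phase. On the same geometries a second functional gives a barrier of 34.4 kcal/mol in electronic energy above the minimum at the reactant end of the path at M06-2X/def2-TZVP//B3LYP-D3(BJ)/def2-SVP in the gas phase.

What remains is the product end, where the things to look at are the hydrogen on its new partner and the distance between C3 and S5. The calculation finds that 98% into the stretch of the path in which the bonds change, the electronic energy at B3LYP-D3(BJ)/def2-SVP in the gas phase stands at 8.0 kcal/mol above the minimum at the reactant end of the path; H7-O1 is 0.99 Å long (bond order 0.80), H7-C7 is 1.93 Å long (0.06), C3-S5 is 2.81 Å long (0.08).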